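Problem. Take the reaction `C[C:2](O)=[O:3].C=[C:4]([NH2:6])[CH2:8]C>>C[C:2](O)([OH:3])[CH2:8]C.C=[C:4]=[NH:6]`, in which `CC(=O)O` and `C=[C:4]([NH2:6])[CH2:8]C` give `C[CH2:8][C:2](C)(O)[OH:3]` and `C=C=N`. How high is the barrier, and which of the two bonds at C8, the one that forms or the one that breaks, is further along at the transition state? The convention for the answer is this.

Bond orders (Wiberg, IAO basis) and IAO charges are ours, at B3LYP-D3(BJ)/def2-SVP on the geometries of the RGD1 data set. The saddle point and the energies are that set's own: electronic energies at B3LYP-D3/TZVP in the gas phase, each side as the set optimised it, each molecule on its own. The set assigned the saddle point to this reaction with a trained classifier, and it reports no path followed from it at a DFT level.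

Solution. What has to be known at the start is which bonds change, and the drawn structures tell that. In the reactants C8 is the methylene carbon bonded to C4, and H6 sits on N6. In the products C8 is bonded to C2, the former carbonyl carbon, and the former H6 sits on O3. Two bonds form, C8-C2 and H6-O3. Two bonds break, C8-C4 and N6-H6. The bond C2-O3 drops to a single bond, and C4-N6 rises to a double bond.

What kind of transition state holds all this? The reacting atoms C2, O3, H6, N6, C4 and C8 form a ring of six atoms.

Where do the atoms stand in that ring? The optimised saddle point has C8-C2 at 2.23 Å and H6-O3 at 1.13 Å and C8-C4 at 2.23 Å and N6-H6 at 1.35 Å at the transition state.

How far has each bond at C8 changed there? In bond-order terms, C8-C2 has made 43% of its change in bond order, and C8-C4 has made 64% of its change in bond order. On these two bonds: at the transition state, C8-C2 is less advanced than C8-C4.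

What of the hydrogen between N6 and O3? Here H6-O3 has made 57% of its change in bond order at the transition state, and N6-H6 has made 59% of its change in bond order.

Where does the saddle point lie between the two sides? Over all four, the four forming and breaking bonds have made 56% of their change in bond order on average, and the saddle point is central.

How high is the climb? The calculation finds a barrier above the separate reactants that comes to 88.5 kcal/mol.

What does the step cost between the two sides? The computed result is a reaction energy that comes to 27.3 kcal/mol.

And the way back? It meets a reverse barrier above the separate products that comes to 61.2 kcal/mol.

In short: a barrier of 88.5 kcal/mol above the separate reactants at B3LYP-D3/TZVP; C8-C4 further along than C8-C2 at the transition state.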